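Which groups sit on the reacting atoms in `FC(F)(F)[C@@H:5]1[CH:3]=[CH:1][O:4]1>>FC(F)(F)/[CH:5]=[CH:3]\[CH:1]=[O:4]`? C5 carries the trifluoromethyl group and one hydrogen, and it is the stereocentre of the reactant; C1 and C3 carry one hydrogen each, and O4 carries nothing further.

As drawn, from left to right, this step is a four-electron ring opening of a 2H-oxete.

What is the reactant? It is a four-membered ring, closed in the order O4, C1, C3, C5.

And the product? An open-chain aldehyde, drawn with the trifluoromethyl group and C1 on the same side of its carbon-carbon double bond.

Which bonds change? O4-C5 breaks, and no bond forms. O4-C1 rises to a double bond, C3-C5 rises to a double bond, and C1-C3 drops to a single bond. C5 is no stereocentre in the product.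

Every barrier here is an electronic energy at B3LYP-D3(BJ)/def2-SVP; every barrier is taken from the reactant at its lowest located minimum; a solvent model enters by single points alone, on the geometries optimised in the gas phase. This step has a barrier of 28.9 kcal/mol in a conductor-like polarizable continuum model of acetonitrile and one of 29.0 kcal/mol in the SMD (solvation model based on density) continuum model of acetonitrile; the shift with the change of model is +0.1 kcal/mol. Across the 318 steps counted in this class, the median of the shifts is +0.3 kcal/mol, and +0.1 kcal/mol to +0.5 kcal/mol is the span of eight in ten; this step, itself counted, lies at the lower edge of that span. Turning to a further step of this class, the barrier in the conductor-like model of acetonitrile plus 0.3 kcal/mol serves as the estimate of the one in the SMD model of acetonitrile; that estimate has a margin of 0.2 kcal/mol (so far does the span reach from its median); no error of a continuum model is in that margin, only the spread of the shift; the margin of this class is larger than half of its median shift (0.2 kcal/mol against 0.3 kcal/mol): in eight of ten counted steps the barrier shifts the same way, by +0.1 kcal/mol at one end and +0.5 kcal/mol at the other. On the present step 28.9 kcal/mol plus 0.3 kcal/mol comes out at 29.2 kcal/mol, while the SMD model of acetonitrile gives 29.0 kcal/mol; the gap, 0.2 kcal/mol, lies inside the margin; had nothing been added, only 0.1 kcal/mol would lie between the two: this step is served better without the rule.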